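As drawn, `C1C[N+:3]([O-:7])=[CH:8]C1.c1cc([C:9]#[CH:1])co1>>c1cc([C:9]2=[CH:1][O:7][N:3]3CCC[C@@H:8]32)co1` joins two molecules. C8 belongs to a five-membered ring, bears one hydrogen and is double-bonded to N3. N3 carries the formal positive charge and is bonded to O7, which carries the formal negative charge. On the other partner, C9 bears the furan ring, C1 bears one hydrogen, and a triple bond joins the two. As drawn, from left to right, this step is a 1,3-dipolar cycloaddition of a nitrone to an alkyne. The new bonds C8-C9 and O7-C1 form in the same step. C8-N3 drops to a single bond and the triple bond C9-C1 becomes a double bond, so C9, C1, O7, N3 and C8 close a five-membered ring.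

The forecaster reasoned that the barrier would have to pay for bending the linear alkyne. The forecaster expected energy to be released because two new bonds would replace a pi bond of the alkyne and a pi bond of the nitrone. It reasoned that using up a triple bond should be especially favourable.

Both questions now need numbers. Energies are given in electronic energy at ωB97M-V/def2-TZVP//B3LYP-D3(BJ)/def2-SVP in the gas phase and a barrier is counted from the separated molecules, unless something else is named. The calculation finds a barrier that comes to 13.5 kcal/mol above the separated molecules, in electronic energy at ωB97M-V/def2-TZVP//B3LYP-D3(BJ)/def2-SVP in the gas phase. For the height of this climb, the blind forecast of 15.0 kcal/mol for the barrier in electronic energy above the separated molecules at ωB97M-V/def2-TZVP//B3LYP-D3(BJ)/def2-SVP in the gas phase proved 1.5 kcal/mol too high, which counts as a hit.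

Next in the sequence of energies stands a barrier that comes to 14.4 kcal/mol above the separated molecules, in electronic energy with zero-point energy at ωB97M-V/def2-TZVP//B3LYP-D3(BJ)/def2-SVP in the gas phase. The enthalpy of activation is the heat content of the saddle point minus that of the starting molecules at constant pressure. Then comes a barrier that comes to 14.1 kcal/mol above the separated molecules, in enthalpy at ωB97M-V/def2-TZVP//B3LYP-D3(BJ)/def2-SVP in the gas phase. Free energy opens with a barrier that comes to 26.2 kcal/mol above the separated molecules, in free energy (harmonic, 1 atm) at ωB97M-V/def2-TZVP//B3LYP-D3(BJ)/def2-SVP in the gas phase. The barrier, counted from the separated molecules, rises by 12.7 kcal/mol when free energy (harmonic, 1 atm) takes the place of electronic energy at B3LYP-D3(BJ)/def2-SVP in the gas phase. A different treatment of the low modes brings a barrier that comes to 27.4 kcal/mol above the separated molecules, in free energy (low modes after Grimme, 1 atm) at ωB97M-V/def2-TZVP//B3LYP-D3(BJ)/def2-SVP in the gas phase. The change of standard state appears in a barrier that comes to 24.3 kcal/mol above the separated molecules, in free energy (harmonic, 1 M) at ωB97M-V/def2-TZVP//B3LYP-D3(BJ)/def2-SVP in the gas phase. The same change with the other treatment of the low modes brings a barrier that comes to 25.6 kcal/mol above the separated molecules, in free energy (low modes after Grimme, 1 M) at ωB97M-V/def2-TZVP//B3LYP-D3(BJ)/def2-SVP in the gas phase.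

The structures can also stay fixed while the method varies. With the saddle point and the minima on both sides kept as optimised at B3LYP-D3(BJ)/def2-SVP, the barrier in electronic energy above the separated molecules in the gas phase comes to 9.1 kcal/mol at B3LYP-D3(BJ)/def2-SVP, 13.1 kcal/mol at M06-2X/6-311+G(d,p), 10.8 kcal/mol at M06-2X/6-31G(d), 7.5 kcal/mol at PBE0-D3(BJ)/def2-SVP and 13.5 kcal/mol at ωB97M-V/def2-TZVP. Set against the geometry's own level, in electronic energy in the gas phase, the change from B3LYP-D3(BJ)/def2-SVP to M06-2X/6-311+G(d,p)//B3LYP-D3(BJ)/def2-SVP raises the barrier, counted from the separated molecules, by 4.0 kcal/mol. In the second such comparison, in electronic energy in the gas phase, the change from B3LYP-D3(BJ)/def2-SVP to M06-2X/6-31G(d)//B3LYP-D3(BJ)/def2-SVP raises the barrier, counted from the separated molecules, by 1.7 kcal/mol. In the third, in electronic energy in the gas phase, the change from B3LYP-D3(BJ)/def2-SVP to PBE0-D3(BJ)/def2-SVP//B3LYP-D3(BJ)/def2-SVP lowers the barrier, counted from the separated molecules, by 1.6 kcal/mol.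

Continuum media come last, and here the barrier, counted from the separated molecules, rises by 3.9 kcal/mol on the way from the gas phase into a conductor-like polarizable continuum model of acetonitrile, at B3LYP-D3(BJ)/def2-SVP, in electronic energy. With the other model of that solvent, the barrier, counted from the separated molecules, rises by 3.6 kcal/mol on the way from the gas phase into the SMD (solvation model based on density) continuum model of acetonitrile, at B3LYP-D3(BJ)/def2-SVP, in electronic energy. For the second solvent, the barrier, counted from the separated molecules, rises by 2.1 kcal/mol on the way from the gas phase into a conductor-like polarizable continuum model of toluene, at B3LYP-D3(BJ)/def2-SVP, in electronic energy. Its other model completes the set: the barrier, counted from the separated molecules, rises by 2.6 kcal/mol on the way from the gas phase into the SMD (solvation model based on density) continuum model of toluene, at B3LYP-D3(BJ)/def2-SVP, in electronic energy.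

The path leads on to the fused ring system. The step has a reaction energy that comes to -44.4 kcal/mol between the minima at the two ends of the path, in electronic energy at ωB97M-V/def2-TZVP//B3LYP-D3(BJ)/def2-SVP in the gas phase. The geometry's own level gives a reaction energy that comes to -42.6 kcal/mol between the minima at the two ends of the path, in electronic energy at B3LYP-D3(BJ)/def2-SVP in the gas phase. The two sides also show a reaction energy that comes to -50.3 kcal/mol between the separate, relaxed molecules of the two sides, in electronic energy at ωB97M-V/def2-TZVP//B3LYP-D3(BJ)/def2-SVP in the gas phase. The blind forecast of -36.0 kcal/mol for the reaction energy in electronic energy between the separate, relaxed molecules of the two sides at ωB97M-V/def2-TZVP//B3LYP-D3(BJ)/def2-SVP in the gas phase proved 14.3 kcal/mol too high.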